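`[H]/N=[C:8](N)\[N+:9](=N/O)[O-:3]`

The bonds at stake are C8-O3 and C8-N9, in `[H]/N=[C:8](N)\[N+:9](=N/O)[O-:3]>>[H]/N=[C:8](/N)[O:3]/[N:9]=N/O`. In this step a carbon-oxygen bond forms and a carbon-nitrogen bond breaks; the steps of its class, steps that start from one molecule, taken from a public data set and computed anew, all share this pattern of bonds between the same elements. In the steps of one class the same bonds change and the same ones share an atom; the members have at most 10 non-hydrogen atoms.

What is the reactant? It is one molecule with no ring in its drawing. C8 bears an imino group through a double bond and an amino group through a single bond, and its third neighbour is N9. N9 bears a formal positive charge. Its two other neighbours are O3, a terminal oxygen with a formal negative charge, and a nitrogen joined to it by a double bond. That nitrogen in turn bears a hydroxyl group. The molecule is neutral overall, with its two formal charges on adjacent atoms.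

Where do the two reacting bonds meet? C8 is the atom that C8-O3 and C8-N9 share. In the reactant, O3 has N9 as its sole neighbour, and C8 and O3 stand apart, each bonded to N9.

What is new in the product? C8-O3 is the new bond, and C8 bears O3 where the reactant has N9. O3 now bridges C8 and N9 as a two-connected oxygen. N9 has O3 and the double-bonded nitrogen as its neighbours. Neither N9 nor O3 bears a formal charge.

In this class one molecule passes through the saddle point; level, geometries and harmonic frequencies: B3LYP-D3(BJ)/def2-SVP, gas phase; both barriers count from the minimum at the reactant end of the path. A barrier with zero-point energy is the electronic barrier plus the change in the energy that vibrations retain at absolute zero. -2.7 kcal/mol: that is the correction of this step, whose barrier is 38.2 kcal/mol in electronic energy and 35.5 kcal/mol with zero-point energy. Among 137 steps of this class the correction runs from -2.7 kcal/mol to -0.9 kcal/mol in four cases of five, with -2.1 kcal/mol as its median; the step told here lies at the lower end of that range. With only the electronic barrier of a further step in hand: take off 2.1 kcal/mol, keep 1.2 kcal/mol as margin; at least four of five counted steps lay inside. What the median correction gives here, 36.1 kcal/mol, misses the computed 35.5 kcal/mol by 0.6 kcal/mol: inside the margin.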